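How high is the barrier of the step `O=[N+]([O-])c1cccc([C:3]#[N+:1][N-:8][CH:7]=[CH2:6])c1>>O=[N+]([O-])c1cccc([C:3]2=[N:1][N:8]=[CH:7][CH2:6]2)c1`, and what does that figure depend on? C3-C6 forms as the new bond, and no bond breaks as drawn. C7-C6 drops to a single bond, N8-C7 rises to a double bond, and C3-N1 goes from a triple to a double bond as drawn. The drawn product holds a five-membered ring. As drawn, from left to right, this step is a 1,5-electrocyclisation of an N-vinyl nitrile imine.

One saddle point lies between the two ends of the path, and several numbers can stand for its height. Which kind of energy is quoted, and from which zero is it counted? For the energies here, barriers are counted from the reactant at its lowest located minimum; unless something else is named they are given in electronic energy, in the gas phase, at ωB97M-V/def2-TZVP//B3LYP-D3(BJ)/def2-SVP. On that footing the step has a barrier of 13.1 kcal/mol in electronic energy above the reactant at its lowest located minimum at ωB97M-V/def2-TZVP//B3LYP-D3(BJ)/def2-SVP in the gas phase.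

What happens when the vibrations enter the count? The zero-point energy comes in at the start of the ladder, and the step then has a barrier of 12.4 kcal/mol in electronic energy with zero-point energy above the reactant at its lowest located minimum at ωB97M-V/def2-TZVP//B3LYP-D3(BJ)/def2-SVP in the gas phase. Going from electronic energy to electronic energy with zero-point energy at B3LYP-D3(BJ)/def2-SVP in the gas phase moves the barrier, counted from the reactant at its lowest located minimum, by 0.7 kcal/mol, which counts as about the same.

The next kind of energy is enthalpy. The enthalpy of activation is the heat taken up at constant pressure in going from the reactant to the transition state, with vibrational and thermal terms included. The calculation places the step at a barrier of 11.7 kcal/mol in enthalpy above the reactant at its lowest located minimum at ωB97M-V/def2-TZVP//B3LYP-D3(BJ)/def2-SVP in the gas phase. Going from electronic energy to enthalpy at B3LYP-D3(BJ)/def2-SVP in the gas phase lowers the barrier, counted from the reactant at its lowest located minimum, by 1.4 kcal/mol.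

Free energy is the next rung. With every mode treated as harmonic, the step shows a barrier of 13.8 kcal/mol in free energy (harmonic, 1 atm) above the reactant at its lowest located minimum at ωB97M-V/def2-TZVP//B3LYP-D3(BJ)/def2-SVP in the gas phase. Going from electronic energy to free energy (harmonic, 1 atm) at B3LYP-D3(BJ)/def2-SVP in the gas phase moves the barrier, counted from the reactant at its lowest located minimum, by 0.7 kcal/mol, which counts as about the same.

What does the treatment of the low modes do to this? The Grimme treatment leads to a barrier of 13.3 kcal/mol in free energy (low modes after Grimme, 1 atm) above the reactant at its lowest located minimum at ωB97M-V/def2-TZVP//B3LYP-D3(BJ)/def2-SVP in the gas phase. Going from electronic energy to free energy (low modes after Grimme, 1 atm) at B3LYP-D3(BJ)/def2-SVP in the gas phase moves the barrier, counted from the reactant at its lowest located minimum, by 0.2 kcal/mol, which counts as about the same.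

And the standard state? With the other standard state, the harmonic treatment yields a barrier of 13.8 kcal/mol in free energy (harmonic, 1 M) above the reactant at its lowest located minimum at ωB97M-V/def2-TZVP//B3LYP-D3(BJ)/def2-SVP in the gas phase. With that standard state, the Grimme treatment yields a barrier of 13.3 kcal/mol in free energy (low modes after Grimme, 1 M) above the reactant at its lowest located minimum at ωB97M-V/def2-TZVP//B3LYP-D3(BJ)/def2-SVP in the gas phase.

From where is the barrier counted? So far the zero has been the reactant at its lowest located minimum. The minimum at the reactant end of the path is a starting point of its own, and from it the step has a barrier of 13.1 kcal/mol in electronic energy above the minimum at the reactant end of the path at ωB97M-V/def2-TZVP//B3LYP-D3(BJ)/def2-SVP in the gas phase.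

Where does the step lead? The step has a reaction energy in electronic energy between the minima at the two ends of the path at B3LYP-D3(BJ)/def2-SVP in the gas phase that comes to -39.3 kcal/mol. The step shows a reaction energy in electronic energy between the minima at the two ends of the path at ωB97M-V/def2-TZVP//B3LYP-D3(BJ)/def2-SVP in the gas phase that comes to -51.9 kcal/mol.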